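Which bonds have to be made and broken in `O=[CH:9]O.O[CH:6]=[O:5]>>O=[C:9](O)[CH:6](O)[OH:5]`? C9-C6 and H9-O5 have to form, and C9-H9 has to break. What is called its class here: steps of two public data sets, computed anew, whose bonds form, break and change in order between the same elements and in the same pattern as this one's.

Now look at what you have on the left. Both reactants are the same compound, formic acid, `O=CO`: two neutral molecules, told apart here by their labels alone. Take the molecule that holds C9. That carbon bears a carbonyl oxygen, a hydroxyl group and H9, and H9 is the hydrogen on carbon, with the hydroxyl hydrogen left out of the action. Now take the molecule that holds C6. That carbon bears a hydroxyl group and a hydrogen of its own, and O5 is its carbonyl oxygen, joined to C6 by a double bond.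

What does each molecule contribute? From one you use the carbon-hydrogen bond: C9-H9 breaks. From the other you use the carbonyl group: C6-O5 drops to a single bond, C6 takes up C9, and O5 takes up H9. Two molecules go in, one comes out, and the drawing holds no third molecule. How do the four changing bonds connect? Read them round: C9-C6, C6-O5, H9-O5, C9-H9. At the saddle point these reacting atoms form a ring of four atoms.

What is new in the product, `O=[C:9](O)[CH:6](O)[OH:5]`? The new bond C9-C6 joins the two carbons into one chain. C9 keeps its carbonyl oxygen and hydroxyl group and has C6 in the place of H9, which makes it a carboxylic acid carbon. C6 keeps its hydrogen and its hydroxyl group and now bears a second hydroxyl group, made of O5 and the former H9.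

Gas phase, electronic energies, barriers from the separated molecules; the geometries come from B3LYP-D3(BJ)/def2-SVP. -1.3 kcal/mol: by so much this step's barrier moves from M06-2X/def2-TZVP, 72.1 kcal/mol, to ωB97M-V/def2-TZVP, 70.8 kcal/mol. The class's own record, 89 steps computed alike: a median move of +0.6 kcal/mol, eight of ten from -0.9 kcal/mol to +1.2 kcal/mol: this step lies under the lower end of that span. What to allow for on a next step of this class computed alike: 1.5 kcal/mol around the barrier at M06-2X/def2-TZVP with the class's median added, as in eight of ten or more of these steps. For this step the sum is 72.7 kcal/mol and the barrier at ωB97M-V/def2-TZVP 70.8 kcal/mol: 1.9 kcal/mol apart, outside the allowance; taken as it is, the barrier at M06-2X/def2-TZVP misses that at ωB97M-V/def2-TZVP by 1.3 kcal/mol; this step is itself among the 89 steps counted.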